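Student: Which atom of the vinyl group or of the hydrogen molecule is most negative at the transition state of the three places on the path?

Tutor: The reaction as drawn is `C/[N:7]=[C:5](\C)[CH:2]=[CH2:6].[H][H]>>C[NH:7][C:5]1(C)[CH2:6][CH2:2]1`. An imine with a vinyl group on the imine carbon meets the hydrogen molecule; the product is a cyclopropane with a methylamino group. C2-Ha, N7-Hb and C5-C6 form, and Hb-Ha breaks. In the calculation, at the reactant end of the path the two partners lie side by side in one complex.

In e, and in the order reactant end of the path, transition state, product end, the named atoms bear these IAO charges, at B3LYP-D3(BJ)/def2-SVP: Ha -0.04, -0.18, 0.14; Hb 0.02, 0.18, 0.23; N7 -0.29, -0.20, -0.39; C5 0.17, 0.21, 0.12; C6 -0.24, -0.43, -0.27; C2 -0.15, -0.14, -0.27.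

C6 is the terminal methylene carbon of the vinyl group, and Ha is the hydrogen that ends on the inner vinyl carbon C2: C6 is more negative at the transition state than at either end of the path: by 0.19 e than at the reactant end, by 0.16 e than at the product end; Ha is more negative at the transition state than at either end of the path: by 0.14 e than at the reactant end, by 0.32 e than at the product end. Hb is the other atom of the hydrogen molecule, the one that ends on the imine nitrogen N7, and on the way to the transition state Hb has become more positive by 0.16 e: the largest such shift among the named atoms.

Once more in the order reactant end of the path, transition state, product end, the bonds that change have these Wiberg orders (IAO basis, at B3LYP-D3(BJ)/def2-SVP): C2-Ha 0.00, 0.41, 0.95; N7-Hb 0.02, 0.53, 0.91; C5-C6 0.01, 0.13, 0.96; Hb-Ha 0.98, 0.31, 0.00; C5-N7 1.83, 1.66, 1.01; C2-C6 1.91, 1.53, 0.99.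

Hb-Ha is the only bond of the hydrogen molecule, and C5-C6 is the bond that closes the three-membered ring between the imine carbon and the methylene end; among the bonds that form or break the one furthest along at the transition state is Hb-Ha, which breaks, at 68% of its change in bond order; the one least far along is C5-C6, which forms, at 13%. Over the bonds that form or break (C2-Ha, N7-Hb, C5-C6 and Hb-Ha), and not over those that only change their order, the synchronicity at the transition state comes to 0.75; at 1 all of them would have gone through the same share of their change in bond order.

Reactant end of the path, transition state, product end: in that order, the sum of the Wiberg orders of the changing bonds that end at one atom: C6 (C5-C6 and C2-C6): 1.92, 1.66, 1.95, the transition state's the lowest of the three; Ha (C2-Ha and Hb-Ha): 0.98, 0.72, 0.95, the transition state's the lowest of the three; Hb (N7-Hb and Hb-Ha): 1.00, 0.84, 0.91, the transition state's neither the lowest nor the highest of the three by as much as 0.10.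

Lowest at the transition state, by 0.10 or more against both ends, in 95, neither lowest nor highest by that much in 5, highest in 0: that is how the sum of the orders of an atom's changing bonds stands in every 100 named atoms, in the steps computed for this set as this one was, that have two or more such bonds and are more negative at the transition state than at either end of the path; C6 is among the 95 with the lowest sum at the transition state; Ha is among the 95 with the lowest sum at the transition state.

For this addition of the hydrogen molecule across N7 and C2, with the reacting atoms in a ring of six atoms at the transition state, the computed climb is a 56.5 kcal/mol barrier in electronic energy above the separated molecules at ωB97M-V/def2-TZVP//B3LYP-D3(BJ)/def2-SVP in the gas phase.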